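`COc1cccc(/[C:7]([CH3:1])=[CH:9]/[CH:3]=[O:5])c1`

Start with what the drawing itself vouches for. C7 carries the methyl carbon C1 and a methoxyphenyl ring, and it is doubly bonded to C9. C9 bears one hydrogen and is singly bonded to C3, the aldehyde carbon, which holds O5 by a double bond. H1 sits on C1. The ring and its methoxy group stand outside the list of bonds that change. The reaction as drawn is `COc1cccc(/[C:7]([CH3:1])=[CH:9]/[CH:3]=[O:5])c1>>COc1cccc([C:7](=[CH2:1])/[CH:9]=[CH:3]\[OH:5])c1`.

As drawn, from left to right, this step is a [1,5] sigmatropic shift of hydrogen from a methyl group, cis to the carbonyl group, to the oxygen of an enone or enal, giving a dienol.

The drawing demands two changes at H1: H1-C1 breaks and H1-O5 forms. Along the chain, C1-C7 rises to a double bond and C7-C9 drops to a single bond. Likewise, C9-C3 rises to a double bond and C3-O5 drops to a single bond.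

From the structures one would expect the dienol to lie above the enal. The forecaster reasoned that the transition state should then resemble the dienol and be late. The forecaster argued that H1 would have to pass through a nearly linear arrangement while the chain reorganised, and it judged that this passage would make up the barrier. The forecaster pictured both changes at H1 as a single concerted event with one transition state and no intermediate. The forecaster thought that the stretching of H1-C1 would begin before O5 committed to H1.

Now the calculation speaks, and barriers are counted from the minimum at the reactant end of the path; unless something else is named they are given in electronic energy, in the gas phase, at B3LYP-D3(BJ)/def2-SVP. For the bonds, the bond orders are of Wiberg's kind, in the IAO basis.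

Where does the transition state lie? The transition state lies at 42% of the stretch of the path in which the bonds change. How high is it? The calculation gives a barrier in electronic energy above the minimum at the reactant end of the path at ωB97M-V/def2-TZVP//B3LYP-D3(BJ)/def2-SVP in the gas phase that comes to 28.3 kcal/mol. Next to it stands a barrier in electronic energy above the minimum at the reactant end of the path at B3LYP-D3(BJ)/def2-SVP in the gas phase that comes to 26.3 kcal/mol. The blind forecast of 38.0 kcal/mol for the barrier in electronic energy above the minimum at the reactant end of the path at B3LYP-D3(BJ)/def2-SVP in the gas phase was 11.7 kcal/mol too high.

How far have the bonds come at that point? The blind forecast that the transition state would be late does not hold: judged by how far the bond changes have come at the transition state, 53% on average (under 40% early, over 60% late), the transition state is central; the per cent of the stretch says where it lies on the way, which is another measure.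

Do H1-C1 and H1-O5 change together or one after the other? At the transition state, H1-C1 and H1-O5 are about equally far along. H1-C1 is half changed at 40% of the stretch of the path in which the bonds change, and H1-O5 is half changed at 42% of that stretch. On the sequence, the blind forecast that H1-C1 would change before H1-O5 along the path stays open: the calculation does not settle it.

How many stages does the path have? The forecast that the path would run in one stage holds: along the path the bonds change in one stage.

Past the transition state, how far has H1 moved from C1? At 51% of the stretch of the path in which the bonds change the electronic energy at B3LYP-D3(BJ)/def2-SVP in the gas phase is 23.9 kcal/mol above the minimum at the reactant end of the path, with H1-O5 at 1.10 Å (bond order 0.59), H1-C1 at 1.54 Å (0.26). What remains of H1-C1 further along the stretch? At 97% of that stretch the energy is 13.7 kcal/mol, with H1-O5 at 0.98 Å (bond order 0.77), H1-C1 at 1.91 Å (0.07).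

The point at 97% of that stretch is not the path's end: its energy stands 3.4 kcal/mol above the minimum at the product end of the path. The step comes with a 10.3 kcal/mol reaction energy in electronic energy between the minima at the two ends of the path at B3LYP-D3(BJ)/def2-SVP in the gas phase.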